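`c1ccc([C:5]#[N+:4][N-:1][C:3](C2CCC2)=[CH2:7])cc1`

The bonds to be made and unmade lie along the chain of atoms C5, N4, N1, C3 and C7 in `c1ccc([C:5]#[N+:4][N-:1][C:3](C2CCC2)=[CH2:7])cc1>>c1ccc([C:5]2=[N:4][N:1]=[C:3](C3CCC3)[CH2:7]2)cc1`. The step drawn here, read from left to right, is a 1,5-electrocyclisation of an N-vinyl nitrile imine. In the reactant `[CH2:7]=[C:3]([N-:1][N+:4]#[C:5]c1ccccc1)C1CCC1`, C5 is triply bonded to N4, N4 singly to N1, N1 singly to C3, and C3 doubly to C7. N4 carries a formal positive charge and N1 a formal negative charge, so the molecule is neutral overall. C5 and C7, the two ends of the chain, share no bond in the reactant. In the product `c1ccc([C:5]2=[N:4][N:1]=[C:3](C3CCC3)[CH2:7]2)cc1` they do: C5-C7 forms as a new carbon-carbon single bond, and it is the one bond of the step that is new. No bond breaks outright, no atom leaves, and the product is an isomer of the reactant. The other changes are changes of bond order along the chain. C5-N4 drops to a double bond. C3-C7 drops to a single bond. N1-C3 rises to a double bond. N1-N4 is drawn as a single bond on both sides of the arrow, and the drawing alone records no change in it. The formal charges on N4 and N1 are absent from the product, which is drawn with none. The product holds a new ring of five atoms, with two carbon-nitrogen double bonds in it and one nitrogen-nitrogen single bond. Around that ring the order of atoms is C5, N4, N1, C3, C7, and back to C5. C5 bears a phenyl group on both sides of the arrow. C3 bears a cyclobutyl group, joined through one of its ring carbons. C7 is a methylene end in the reactant, with two hydrogens and no other substituent, and it keeps both hydrogens in the product. There it stands flanked by C5 and C3, so each of the two groups lies on a ring carbon next to the methylene carbon. N1 and N4 carry no substituent at all, on either side. The cyclobutyl group keeps its four-membered ring and the phenyl group its six-membered ring. The drawing gives the two ends of the step and says nothing of the geometry between them. No hydrogen moves. Energies are electronic, at B3LYP-D3(BJ)/def2-SVP in the gas phase, counted from the minimum at the reactant end of the path; how far a bond has come means the share made of its change in Wiberg bond order between the path's two ends. 17.1 kcal/mol is the barrier, -39.7 kcal/mol the reaction energy. The saddle point in numbers: C5-C7 2.40 Å (bond order 0.32). At the saddle point the forming bond has come 27% of its way; its class, 104 steps computed alike, has a median of 26%, with eight of ten from 25% to 28%: this step lies at the upper edge of that span, within a point of its end. Up to a reaction energy of -39.9 kcal/mol, their median, these steps make up the more downhill half, with saddle points at a median of 26%; the other half at 27%: within a point of each other: in this class the two halves do not part; this step is of the less downhill half. Three classes computed alike, in the order of their median reaction energies, each with that median and with the median of how far the bonds have come at its saddle points: this step's own class, 104 steps: -39.9 kcal/mol, 26%; 57 steps of the kind a 1,3-dipolar cycloaddition of a nitrone to a nitrile: -16.6 kcal/mol, 40%; 138 steps of the kind a [1,5]-sigmatropic shift of an acyl group around a cyclopentadiene ring: -1.4 kcal/mol, 50%. Eight of ten or more of the steps of this step's class keep within 2 points of its median; allow for as much on a next step of the class. On the same geometries the more reliable ωB97M-V/def2-TZVP gives this step a reaction energy of -51.1 kcal/mol. At ωB97M-V/def2-TZVP the median reaction energy for this step's class would be about -51 kcal/mol in place of -39.9 kcal/mol.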